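`COC(OC)/[C:5](C)=[S+:6]/[O-:4].FC(F)(F)[C:8]#[CH:2]`

Reading this as a synthetic chemist, I start with what hangs on each reacting atom. In the sulfine, C5 carries a methyl group and a dimethoxymethyl group, the carbon with the two methoxy groups on it. C5 is double-bonded to S6, and S6 carries O4. S6 is drawn with a plus charge and O4 with a minus charge. In the alkyne, C8 carries the trifluoromethyl group, and C2 is the terminal carbon with its one hydrogen. The whole step as drawn is `COC(OC)/[C:5](C)=[S+:6]/[O-:4].FC(F)(F)[C:8]#[CH:2]>>COC(OC)[C@:5]1(C)[S:6][O:4][CH:2]=[C:8]1C(F)(F)F`. As drawn, from left to right, this step is a 1,3-dipolar cycloaddition of a sulfine (a thiocarbonyl oxide) to an alkyne.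

Now the bonds. Two bonds form. The new bond C5-C8 joins the sulfine carbon to the alkyne carbon that holds the trifluoromethyl group, and the new bond O4-C2 joins the oxygen to the terminal carbon. In the drawn product, C5, S6, O4, C2 and C8 make up a five-membered ring. C5-S6 drops to a single bond. C8-C2 is drawn triple in the alkyne and double in the ring.

That leaves several things open. Where along the path does the transition state lie? How high is it? Do C5-C8 and O4-C2 change together, or one after the other? And how much energy lies between the two ends of the path?

For the values that come now, energies are given in electronic energy at B3LYP-D3(BJ)/def2-SVP in the gas phase, unless something else is named, and a barrier is counted from the complex of the two partners. In the same way, the bond orders are of Wiberg's kind, in the IAO basis.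

The thing to watch on the way is the pair of distances between the atoms that end up bonded, C5 to C8 and O4 to C2, with the energy beside them. At 24% of the stretch of the path in which the bonds change the electronic energy at B3LYP-D3(BJ)/def2-SVP in the gas phase is 15.9 kcal/mol above the complex of the two partners, with C5-C8 at 2.51 Å (bond order 0.14), O4-C2 at 2.19 Å (0.20).

Next I look for the top of the climb. The transition state comes at 38% of the stretch of the path in which the bonds change, and judged by how far the bond changes have come, the transition state is early. For that saddle point the calculation gives a barrier in electronic energy above the complex of the two partners at B3LYP-D3(BJ)/def2-SVP in the gas phase that comes to 18.2 kcal/mol. Beside it stands a barrier in electronic energy above the complex of the two partners at ωB97M-V/def2-TZVP//B3LYP-D3(BJ)/def2-SVP in the gas phase that comes to 25.7 kcal/mol.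

Which of the two new bonds has come further at that saddle point? At the transition state, O4-C2 and C5-C8 are about equally far along. Over the whole stretch, do the two new bonds keep pace? O4-C2 reaches half of its change at 51% of the stretch of the path in which the bonds change, and C5-C8 reaches half of its change at 53% of that stretch. Is there a resting place anywhere between the two ends? The path runs in one stage.

Past the top, the same two pairs of atoms are what I look at again. At 49% of the stretch of the path in which the bonds change the electronic energy at B3LYP-D3(BJ)/def2-SVP in the gas phase is 15.9 kcal/mol above the complex of the two partners, with C5-C8 at 2.24 Å (bond order 0.43), O4-C2 at 1.87 Å (0.55). At 49% of that stretch the path is not yet at its end: the energy there lies 75.6 kcal/mol above the minimum at the product end of the path. The step has a reaction energy of -59.7 kcal/mol in electronic energy between the minima at the two ends of the path at B3LYP-D3(BJ)/def2-SVP in the gas phase. Oxidised sulfur needs a larger basis than def2-SVP. B3LYP-D3(BJ)/def2-SVP puts this step's reaction energy too low: on the same geometries ωB97M-V/def2-TZVP gives -50.5 kcal/mol.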